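How far along its path does the saddle point of the step `CC[CH:5]=[N+:9]=[N-:1].C[C:8](C)=[N:2]CC#N>>CC[C@@H:5]1[N:9]=[N:1][N:2](CC#N)[C:8]1(C)C` lie, and where does that place it among the steps of its class?

Two bonds have to be made: C5-C8 and N1-N2. No bond has to be broken outright. C5-N9 drops to a single bond, and C8-N2 drops to a single bond. N9-N1 is drawn as a double bond on both sides of the arrow. The two starting molecules are `CCC=[N+]=[N-]` and `CC(C)=NCC#N`, and the product is `CC[C@@H]1N=NN(CC#N)C1(C)C`. As drawn, from left to right, this step is a 1,3-dipolar cycloaddition of a diazo compound to an imine.

In the diazo compound, C5, N9 and N1 make up a chain of three atoms. N9, in the middle, carries a formal positive charge, and N1, at the outer end, carries a formal negative charge. C5 bears an ethyl group and one hydrogen. In the imine, C8 is the carbon of the double bond to N2. It bears two methyl groups and no hydrogen. N2 bears a cyanomethyl group: a methylene carbon stands next to N2, and the cyano group sits on that methylene. The atoms of this group take no part in the bonds that change.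

The new bonds link the two ends of the three-atom chain to the two atoms of the imine double bond: C5 goes to C8, and N1 goes to N2. The product is neutral as drawn, with both formal charges gone. Its ring has five members, in the sequence C5, N9, N1, N2, C8, and C8 closes back onto C5. In that ring, C5 bears the ethyl group and one hydrogen and is drawn with a defined configuration. C8 keeps both methyl groups and is now bonded to four carbon or nitrogen neighbours. N2 has three single bonds, to N1, to C8 and to the methylene carbon of the cyanomethyl group. At the saddle point the reacting atoms C5, N9, N1, N2 and C8 form a ring of five atoms.

A bond's progress is the share made of its change in Wiberg bond order from end to end of the path; the energies, electronic, in the gas phase, at B3LYP-D3(BJ)/def2-SVP, count from the complex of the two partners. 18.9 kcal/mol is the barrier, -19.4 kcal/mol the reaction energy. At the saddle point C5-C8 measures 2.08 Å (bond order 0.46) and N1-N2 measures 2.19 Å (bond order 0.31). At the saddle point the two forming bonds have come 38% of their way on the mean; its class, 53 steps computed alike, has a median of 37%, with eight of ten from 33% to 41%: this step lies inside that span. These steps split at their median reaction energy, -14.6 kcal/mol: the more downhill half has its saddle points at a median of 34%, the other half at 40%: in this class the bonds have come less far at the saddle points of the more downhill steps; this step is of the more downhill half. Three classes computed alike, in the order of their median reaction energies, each with that median and with the median of how far the bonds have come at its saddle points: a 1,3-dipolar cycloaddition of an azomethine ylide to an alkene, 259 steps: -43.0 kcal/mol, 27%; this step's class, 53 steps: -14.6 kcal/mol, 37%; a loss of carbon monoxide from a furan-2,3-dione to an alpha-oxoketene, 307 steps: +19.0 kcal/mol, 68%. Of every 100 steps of this step's class 60 have the bond in C5-C8's place further along at the saddle point, 0 the one in N1-N2's place, and in 40 the two are level or no call can be made; in this step C5-C8 is the further along. Within 4 points of the median of this step's class: there lie eight of ten or more of its steps, and so much a next step of the class has to allow for; less far the more downhill that next step is.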